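Let us begin with a ring of six reacting atoms, the one that the saddle point holds, in the reaction `C1C[C:9](=[CH2:7])[C:4]1=[CH2:8].C1COC([CH:5]=[O:6])O1>>C1COC([C@@H:5]2[CH2:8][C:4]3=[C:9](CC3)[CH2:7][O:6]2)O1`: C8, C4, C9, C7, O6 and C5. As drawn, from left to right, this step is a hetero-Diels-Alder reaction of a diene with a heterodienophile. The transition state is exo.

We read the two partners off the board. In the diene `[CH2:8]=[C:4]1CC[C:9]1=[CH2:7]`, C4 and C9 are neighbours in a four-membered ring, and each carries a methylene group by a double bond, C4 to C8 and C9 to C7. The heterodienophile `[O:6]=[CH:5]C1OCCO1` has a five-membered ring with two oxygens, and the carbon between those oxygens bears the aldehyde group, with C5 double-bonded to O6. C8-C5 and C7-O6 are the two new bonds. C5-O6 drops to a single bond, C8-C4 drops to a single bond, C9-C7 drops to a single bond, and C4-C9 rises to a double bond.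

The saddle point and the minima on both sides were optimised at B3LYP-D3(BJ)/def2-SVP, and every other level here is a single point on those geometries. How high is the barrier of this step? And by how much does that number differ from one level to another?

Before any number, energies are given in electronic energy at B3LYP-D3(BJ)/def2-SVP in the gas phase and a barrier is counted from the separated molecules, unless something else is named.

We take the shifts in a row, one functional after another. With the functional kept and the basis set exchanged, in electronic energy in the gas phase, the change from B3LYP-D3(BJ)/def2-SVP to B3LYP-D3(BJ)/6-31G(d)//B3LYP-D3(BJ)/def2-SVP moves the barrier, counted from the separated molecules, by 0.4 kcal/mol: the two values count as about the same. The other level on that basis set comes next, and here in electronic energy in the gas phase, the change from B3LYP-D3(BJ)/def2-SVP to B3LYP/6-31G(d)//B3LYP-D3(BJ)/def2-SVP raises the barrier, counted from the separated molecules, by 7.7 kcal/mol. A second functional with its own basis set stands in the next line, and there in electronic energy in the gas phase, the change from B3LYP-D3(BJ)/def2-SVP to PBE0-D3(BJ)/def2-TZVP//B3LYP-D3(BJ)/def2-SVP raises the barrier, counted from the separated molecules, by 1.3 kcal/mol. For a third functional on the basis set of the optimisation, in electronic energy in the gas phase, the change from B3LYP-D3(BJ)/def2-SVP to ωB97X-D/def2-SVP//B3LYP-D3(BJ)/def2-SVP raises the barrier, counted from the separated molecules, by 3.7 kcal/mol. That third functional on another basis set completes the row, and there in electronic energy in the gas phase, the change from B3LYP-D3(BJ)/def2-SVP to ωB97X-D/6-311+G(d,p)//B3LYP-D3(BJ)/def2-SVP raises the barrier, counted from the separated molecules, by 6.0 kcal/mol.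

Now we write the barriers themselves in a column, starting from the geometry's own level. The step has a barrier of 13.0 kcal/mol at B3LYP-D3(BJ)/def2-SVP in the gas phase, in electronic energy, above the separated molecules. With the basis set exchanged, we write a barrier of 12.6 kcal/mol at B3LYP-D3(BJ)/6-31G(d)//B3LYP-D3(BJ)/def2-SVP in the gas phase, in electronic energy, above the separated molecules. The next line carries a barrier of 20.7 kcal/mol at B3LYP/6-31G(d)//B3LYP-D3(BJ)/def2-SVP in the gas phase, in electronic energy, above the separated molecules. Below it stands a barrier of 14.3 kcal/mol at PBE0-D3(BJ)/def2-TZVP//B3LYP-D3(BJ)/def2-SVP in the gas phase, in electronic energy, above the separated molecules. The third functional brings a barrier of 16.7 kcal/mol at ωB97X-D/def2-SVP//B3LYP-D3(BJ)/def2-SVP in the gas phase, in electronic energy, above the separated molecules. The column closes with a barrier of 19.0 kcal/mol at ωB97X-D/6-311+G(d,p)//B3LYP-D3(BJ)/def2-SVP in the gas phase, in electronic energy, above the separated molecules.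

What do the two ends of the path show, in the same order of levels? We begin with a reaction energy of -28.1 kcal/mol at B3LYP-D3(BJ)/def2-SVP in the gas phase, in electronic energy, between the separate, relaxed molecules of the two sides. Beside it we note a reaction energy of -27.4 kcal/mol at B3LYP-D3(BJ)/6-31G(d)//B3LYP-D3(BJ)/def2-SVP in the gas phase, in electronic energy, between the separate, relaxed molecules of the two sides. The next entry is a reaction energy of -21.3 kcal/mol at B3LYP/6-31G(d)//B3LYP-D3(BJ)/def2-SVP in the gas phase, in electronic energy, between the separate, relaxed molecules of the two sides. Then the step shows a reaction energy of -31.3 kcal/mol at PBE0-D3(BJ)/def2-TZVP//B3LYP-D3(BJ)/def2-SVP in the gas phase, in electronic energy, between the separate, relaxed molecules of the two sides. The third functional brings a reaction energy of -33.9 kcal/mol at ωB97X-D/def2-SVP//B3LYP-D3(BJ)/def2-SVP in the gas phase, in electronic energy, between the separate, relaxed molecules of the two sides. Our final entry is a reaction energy of -27.7 kcal/mol at ωB97X-D/6-311+G(d,p)//B3LYP-D3(BJ)/def2-SVP in the gas phase, in electronic energy, between the separate, relaxed molecules of the two sides.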